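In `CC(C)(N)[CH:5]=[O:8].[H][H]>>CC(C)(N)[CH2:5][OH:8]`, the bonds to be made are C5-Ha and O8-Hb, and the bond to be broken is Hb-Ha. What changes in this step is this: a carbon-hydrogen bond forms, a hydrogen-oxygen bond forms, a hydrogen-hydrogen bond breaks and a carbon-oxygen double bond becomes a single bond; the class of this step holds steps that start from two molecules, taken from a public data set and computed anew, that share one pattern of such changes with it. For the class it counts which bonds change and which of them share an atom, nothing else in the molecules; no member has more than 9 non-hydrogen atoms. One molecule is an aldehyde, `CC(C)(N)[CH:5]=[O:8]`. Its carbonyl carbon C5 carries one hydrogen and is bonded to a carbon that bears two methyl groups and a primary amino group. That neighbouring carbon carries no hydrogen. The carbonyl oxygen O8 is bonded to C5 alone and carries no hydrogen. The other molecule is molecular hydrogen, `[H][H]`, in which Ha and Hb are bonded only to each other. Neither molecule carries a formal charge. Each hydrogen atom of that molecule ends on a different partner: Ha on C5 and Hb on O8. C5 and O8 are bonded to each other, so the two new bonds end on neighbouring atoms. C5-O8 drops to a single bond. At the saddle point the reacting atoms form a ring of four atoms, in which C5 is linked to O8, O8 to Hb, Hb to Ha and Ha to C5. The product, `CC(C)(N)[CH2:5][OH:8]`, is a primary alcohol: C5 now bears two hydrogens, Ha among them, and O8 now bears Hb as a hydroxyl group. One level throughout, B3LYP-D3(BJ)/def2-SVP, gas phase, geometries and harmonic frequencies included; in this class two molecules meet at the saddle point; each barrier is taken from the separated molecules. The energy that vibrations keep at absolute zero, the zero-point energy, differs between starting point and saddle point: that difference is added to the electronic barrier. This step has an electronic barrier of 64.1 kcal/mol; with zero-point energy it stands at 67.3 kcal/mol: a correction of +3.2 kcal/mol. Four in five of 44 counted steps of the class show a correction from +1.1 kcal/mol to +3.0 kcal/mol, median +1.8 kcal/mol; this step's correction lies over that range. The rule to carry over: electronic barrier plus 1.8 kcal/mol gives the barrier with zero-point energy, within 1.2 kcal/mol for at least four in five counted steps. Here: 65.9 kcal/mol by the sum, 67.3 kcal/mol by the calculation: 1.4 kcal/mol apart, outside the margin.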